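Two bonds have to break in `COC(=O)[C:9]1=[C:4](OC)[CH2:8][S:2](=O)(=O)[CH2:1]1>>COC(=O)[C:9]([C:4](OC)=[CH2:8])=[CH2:1].O=[S:2]=O`: C8-S2 and C1-S2, the two links that hold the sulfur in the ring. No atom picks up a new neighbour anywhere in this reaction. All the rebuilding happens along the carbons that stay behind. C8-C4 rises to a double bond. C9-C1 rises to a double bond. C4-C9 drops to a single bond.

Now look at the starting material the way you look at anything on a bench sketch, atom by atom. `COC(=O)[C:9]1=[C:4](OC)[CH2:8][S:2](=O)(=O)[CH2:1]1` is a five-membered ring made of four carbons and one sulfur. The sulfur carries two oxygens, each drawn with a double bond, and it sits between two methylene groups, C8 and C1. On the far side of the ring from the sulfur, a double bond joins C4 and C9. C4 carries the methoxy group and C9 carries the ester group. C8 is bonded to C4 and C1 is bonded to C9, so each methylene carbon stands right next to one end of the ring double bond.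

Take the sulfur out with its two oxygens and the ring opens. That piece leaves as a small molecule of its own, sulfur dioxide, `O=S=O`. The four carbons remain as an open chain, the diene `[CH2:8]=[C:4](OC)[C:9](=[CH2:1])C(=O)OC`, with a methylene end at C8 and a methylene end at C1. The methoxy group is still on C4 and the ester group is still on C9, and none of the bonds inside those two groups appears among the changes. Arrows pushed round the ring cover every change in one step: the two links to sulfur and the three links of the carbon chain.

How high is the pass that leads from the ring to these two molecules?

Each number in a solvent rests on single points at the gas-phase geometries, in electronic energy at B3LYP-D3(BJ)/def2-SVP, and is set against the gas phase; the barrier is counted from the minimum at the reactant end of the path; up to 0.5 kcal/mol counts as about the same. For the loss of sulfur dioxide from the ring, the calculation gives a barrier of 20.0 kcal/mol in the gas phase. In acetonitrile the conductor-like model raises the barrier by 1.4 kcal/mol and SMD raises it by 1.5 kcal/mol. In toluene the conductor-like model raises the barrier by 0.9 kcal/mol and SMD raises it by 0.9 kcal/mol. In the conductor-like model the barrier comes out about the same in acetonitrile and in toluene: 0.5 kcal/mol apart. The charges are IAO charges. The labelled atoms are the sulfur S2 and the four chain carbons C1, C9, C4 and C8, where C8-S2 breaks, C1-S2 breaks, C8-C4 rises to a double bond, C9-C1 rises to a double bond and C4-C9 drops to a single bond. At the transition state the labelled atoms bear 0.62 e less charge, signs aside, than at the reactant end of the path. In every 100 steps computed alike whose labelled atoms bear over 0.10 e less charge, signs aside, at the transition state, acetonitrile in the conductor-like model lowers the barrier in 31, raises it in 34 and leaves it about the same in 35: this step belongs to the 34 with the higher barrier; in SMD acetonitrile raises this step's barrier. B3LYP-D3(BJ)/def2-SVP puts this step's gas-phase barrier too low: on the same geometries ωB97M-V/def2-TZVP gives 33.6 kcal/mol.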